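Question: how high is the barrier of the step `c1ccc([C:6]#[N+:7][S-:1])cc1.C/[CH:9]=[CH:5]\OC(F)(F)F>>C[C@@H:9]1[C:6](c2ccccc2)=[N:7][S:1][C@@H:5]1OC(F)(F)F`, and on what does that number depend?

As drawn, C6 carries the phenyl ring and is triply bonded to N7, which bears the formal positive charge and links to the negatively charged S1. In the other partner, C5 bears the trifluoromethoxy group, C9 bears the methyl group, and these two carbons share a cis double bond. As drawn, from left to right, this step is a 1,3-dipolar cycloaddition of a nitrile sulfide to an alkene. C6-C9 and S1-C5 form in this step. C6-N7 drops to a double bond and C9-C5 drops to a single bond. The product holds a five-membered ring.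

The forecaster reasoned that the phenyl group on C6 would slightly temper the dipole. It argued that the trifluoromethyl group on the ether oxygen would leave the alkene only moderately activated. The forecaster reasoned that the dipole would still be intrinsically very reactive. The forecaster thought that two new single bonds would replace one pi bond of the alkene and one pi bond of the weak, high-energy dipole. A strongly downhill reaction should result.

For the numbers, energies are given in electronic energy at ωB97M-V/def2-TZVP//B3LYP-D3(BJ)/def2-SVP in the gas phase and a barrier is counted from the separated molecules, unless something else is named. The calculation arrives at a 12.9 kcal/mol barrier at ωB97M-V/def2-TZVP//B3LYP-D3(BJ)/def2-SVP in the gas phase, in electronic energy, above the separated molecules. The blind forecast of 12.0 kcal/mol for the barrier in electronic energy above the separated molecules at ωB97M-V/def2-TZVP//B3LYP-D3(BJ)/def2-SVP in the gas phase came out 0.9 kcal/mol too low, which counts as a hit.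

A second count of the same saddle point comes to a 19.8 kcal/mol barrier at ωB97M-V/def2-TZVP//B3LYP-D3(BJ)/def2-SVP in the gas phase, in electronic energy, above the complex of the two partners. The distance between the two zeros can also be read at the level of the geometries. Counted from the complex of the two partners the barrier in electronic energy at B3LYP-D3(BJ)/def2-SVP in the gas phase is 9.4 kcal/mol higher than counted from the separated molecules. The depth of the complex is no sharp number here: in a double-zeta basis close partners borrow each other's basis functions, and that lowers both the complex and the transition state by a few kcal/mol against the separated molecules.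

Next comes the level of theory, with the geometries left unchanged. The barrier in electronic energy above the separated molecules in the gas phase, always with the saddle point and the minima on both sides as optimised at B3LYP-D3(BJ)/def2-SVP, comes to 8.1 kcal/mol at B3LYP-D3(BJ)/def2-SVP, 18.0 kcal/mol at B3LYP/6-31G(d), 8.1 kcal/mol at B3LYP-D3(BJ)/6-31G(d), 15.1 kcal/mol at ωB97X-D/def2-TZVP and 12.9 kcal/mol at ωB97M-V/def2-TZVP. Set against the geometries' own level, going from B3LYP-D3(BJ)/def2-SVP to B3LYP/6-31G(d)//B3LYP-D3(BJ)/def2-SVP, in electronic energy in the gas phase, raises the barrier, counted from the separated molecules, by 9.9 kcal/mol. Likewise, going from B3LYP-D3(BJ)/def2-SVP to ωB97X-D/def2-TZVP//B3LYP-D3(BJ)/def2-SVP, in electronic energy in the gas phase, raises the barrier, counted from the separated molecules, by 7.0 kcal/mol. In the third comparison, going from B3LYP-D3(BJ)/def2-SVP to B3LYP-D3(BJ)/6-31G(d)//B3LYP-D3(BJ)/def2-SVP, in electronic energy in the gas phase, moves the barrier, counted from the separated molecules, by 0.0 kcal/mol: the two values count as about the same.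

The step leads to the ring `C[C@@H]1C(c2ccccc2)=NS[C@@H]1OC(F)(F)F`. The path closes with a -42.2 kcal/mol reaction energy at ωB97M-V/def2-TZVP//B3LYP-D3(BJ)/def2-SVP in the gas phase, in electronic energy, between the minima at the two ends of the path. The same minima show a -30.6 kcal/mol reaction energy at B3LYP-D3(BJ)/def2-SVP in the gas phase, in electronic energy, between the minima at the two ends of the path. The third value is a -49.3 kcal/mol reaction energy at ωB97M-V/def2-TZVP//B3LYP-D3(BJ)/def2-SVP in the gas phase, in electronic energy, between the separate, relaxed molecules of the two sides. The blind forecast of -45.0 kcal/mol for the reaction energy in electronic energy between the separate, relaxed molecules of the two sides at ωB97M-V/def2-TZVP//B3LYP-D3(BJ)/def2-SVP in the gas phase came out 4.3 kcal/mol too high.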